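Let us put the single change up on the board. In `C/[N:4]=[CH:2]/[C:6](C)=[CH:5]/O` the carbon C2 carries a hydrogen; in `C/[N:4]=[C:2](N)/[C:6](C)=[CH:5]/O` the same carbon carries an amino group, and every other atom is the same. C2 sits in the middle of things: it is doubly bonded to N4 and singly bonded to C6, and C6 is doubly bonded to C5, the carbon with the hydroxyl group. In the product, `C[N:4]1[CH:2]=[C:6](C)[CH:5]1O` or `C[N:4]1[C:2](N)=[C:6](C)[CH:5]1O`, N4 and C5 are bonded and a ring of four atoms is drawn. Reading the two drawings side by side, C5-N4 forms, C6-C5 drops to a single bond, C6-C2 rises to a double bond, and C2-N4 drops to a single bond. The varied group is therefore on an atom whose bonds change order, directly next to N4, which takes the new bond.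

What do we want to know? How high is each barrier, and what does the amino group do to it? How far has the new bond come at each saddle point? Where does each ring closure come out in energy?

We need a convention for the energies: barriers are counted from the reactant as the data set optimised it on its own; unless something else is named they are given in electronic energy, in the gas phase, at B3LYP-D3/TZVP. The energies are the RGD1 data set's own, at B3LYP-D3/TZVP; the set assigned each saddle point to its reaction with a trained classifier and reports no path followed from any of them at a DFT level; bond orders and charges are ours, at B3LYP-D3(BJ)/def2-SVP on the data set's geometries. For the two barriers the calculation finds that from the hydrogen member to the amino member the barrier in electronic energy at B3LYP-D3/TZVP in the gas phase (above the reactant as the data set optimised it on its own) goes down by 3.4 kcal/mol, from 40.3 kcal/mol to 36.9 kcal/mol.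

Now we look at the saddle points, where the reacting atoms form a ring of four atoms in each member. A word on the measure we use: bond orders are Wiberg bond orders in the IAO basis, at B3LYP-D3(BJ)/def2-SVP on the data set's geometries. The bond to ask about is C5-N4, with N4 as the neighbour of the varied carbon, and here the share of its change in bond order that C5-N4 has made at the transition state of the hydrogen member, 50%, and that at the transition state of the amino member, 50%, are about the same. On the position of the saddle point, the transition state is central in both members.

That leaves the product side of the two closures, where the reaction energy in electronic energy at B3LYP-D3/TZVP in the gas phase (between the molecules of the two sides, each as the data set optimised it on its own) for the amino member, 23.0 kcal/mol, is lower than that for the hydrogen member, 26.5 kcal/mol.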